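`Clc1ccc([C:5]#[N+:7][S-:4])cc1.C[CH:9]=[CH2:8]`

Step notes, straight from the drawing. The reacting carbon C5 bears a para-chlorophenyl ring, and its neighbour N7 bears S4, a terminal sulfur with no other substituent; on the other partner, C9 bears a methyl group and one hydrogen, and C8 is a bare methylene end. The whole reaction: `Clc1ccc([C:5]#[N+:7][S-:4])cc1.C[CH:9]=[CH2:8]>>C[C@@H:9]1[C:5](c2ccc(Cl)cc2)=[N:7][S:4][CH2:8]1`. As drawn, from left to right, this step is a 1,3-dipolar cycloaddition of a nitrile sulfide to an alkene.

The nitrile sulfide `[S-:4][N+:7]#[C:5]c1ccc(Cl)cc1` has its three reacting atoms in a row: C5, N7, S4. C5 is triple-bonded to N7, and N7 is single-bonded to S4. The drawing puts a formal plus on N7 and a formal minus on S4. The chlorine stands para to C5 on the aryl ring, and no bond of that ring changes. The alkene `[CH2:8]=[CH:9]C` is propene, with C9-C8 as its double bond and the methyl group as its one substituent.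

Two bonds form. C5-C9 is a new bond from the carbon end of the three-atom unit to the methyl-bearing alkene carbon. S4-C8 is a new bond from the sulfur end to the methylene end. C9-C8 drops to a single bond. C5-N7 is drawn triple on the left and double on the right.

The product `C[C@H:9]1[CH2:8][S:4][N:7]=[C:5]1c1ccc(Cl)cc1` is a neutral five-membered ring of one sulfur, one nitrogen and three carbons. In it, C5 bears the aryl ring and S4 bears the ring methylene, while C9 bears the methyl group and is a stereocentre, drawn with one defined configuration.

Counted from the separated molecules: electronic energies, gas phase, geometries from B3LYP-D3(BJ)/def2-SVP throughout. From B3LYP/def2-SVP to B3LYP-D3(BJ)/def2-SVP this step's barrier goes from 14.8 kcal/mol to 6.1 kcal/mol: by -8.7 kcal/mol. In its class, 453 steps computed alike, the same change comes to -9.6 kcal/mol in the median and to between -11.5 kcal/mol and -7.5 kcal/mol in eight of ten: this step lies inside that span. What to allow for on a next step of this class computed alike: 2.1 kcal/mol around the barrier at B3LYP/def2-SVP with the class's median added, as in eight of ten or more of these steps. Held against this step: the sum, 5.2 kcal/mol, lies 0.9 kcal/mol from the barrier at B3LYP-D3(BJ)/def2-SVP, 6.1 kcal/mol: inside the allowance.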